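`Fc1cccc([CH2:2]/[CH:9]=[CH:3]\[CH:7]=[CH2:5])c1`

Two bonds to hydrogen carry this step: H2-C2 breaks and H2-C5 forms. H2 starts on C2, the carbon that bears the fluorophenyl ring in `Fc1cccc([CH2:2]/[CH:9]=[CH:3]\[CH:7]=[CH2:5])c1`, and it ends on C5, the terminal carbon of the chain, in `Fc1cccc(/[CH:2]=[CH:9]/[CH:3]=[CH:7]\[CH3:5])c1`. The carbons between them have to be redrawn in the same step. C2-C9 rises to a double bond and C3-C7 rises to a double bond. C9-C3 drops to a single bond and C7-C5 drops to a single bond. In the product as drawn, the new C2-C9 double bond stands directly on the ring carbon, and C5 has become a methyl group.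

For somebody who wants to use such a number, the open points are plain. How high is the barrier for handing H2 from C2 to C5? What does each of the other levels give for that same climb? What energy does the reaction itself have at each of them?

The convention comes before any number: barriers are counted from the reactant at its lowest located minimum; unless something else is named they are given in electronic energy, in the gas phase, at B3LYP-D3(BJ)/def2-SVP. All structures were optimised once, at that level, and every other level is a single point on them.

For the hydrogen shift, on the geometries optimised at B3LYP-D3(BJ)/def2-SVP, the saddle point's and those of the minima on both sides, the barrier in electronic energy above the reactant at its lowest located minimum in the gas phase comes to 31.1 kcal/mol at B3LYP-D3(BJ)/def2-SVP, 32.0 kcal/mol at B3LYP/def2-SVP, 32.1 kcal/mol at B3LYP-D3(BJ)/6-31G(d), 34.6 kcal/mol at M06-2X/6-311+G(d,p), 33.4 kcal/mol at ωB97X-D/def2-SVP and 34.9 kcal/mol at ωB97X-D/def2-TZVP.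

The reaction energies come next, taken level by level. The geometry's own level gives a reaction energy of -7.5 kcal/mol in electronic energy between the separate, relaxed molecules of the two sides at B3LYP-D3(BJ)/def2-SVP in the gas phase. Next stands a reaction energy of -8.3 kcal/mol in electronic energy between the separate, relaxed molecules of the two sides at B3LYP/def2-SVP//B3LYP-D3(BJ)/def2-SVP in the gas phase. Then comes a reaction energy of -7.6 kcal/mol in electronic energy between the separate, relaxed molecules of the two sides at B3LYP-D3(BJ)/6-31G(d)//B3LYP-D3(BJ)/def2-SVP in the gas phase. The calculation finds a reaction energy of -5.0 kcal/mol in electronic energy between the separate, relaxed molecules of the two sides at M06-2X/6-311+G(d,p)//B3LYP-D3(BJ)/def2-SVP in the gas phase. The remaining two values are a reaction energy of -5.7 kcal/mol in electronic energy between the separate, relaxed molecules of the two sides at ωB97X-D/def2-SVP//B3LYP-D3(BJ)/def2-SVP in the gas phase and a reaction energy of -5.2 kcal/mol in electronic energy between the separate, relaxed molecules of the two sides at ωB97X-D/def2-TZVP//B3LYP-D3(BJ)/def2-SVP in the gas phase.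

What is left is how each barrier stands against that of the geometry's own level. Going from B3LYP-D3(BJ)/def2-SVP to B3LYP/def2-SVP//B3LYP-D3(BJ)/def2-SVP, in electronic energy in the gas phase, moves the barrier, counted from the reactant at its lowest located minimum, by 0.9 kcal/mol, which counts as about the same. Going from B3LYP-D3(BJ)/def2-SVP to M06-2X/6-311+G(d,p)//B3LYP-D3(BJ)/def2-SVP, in electronic energy in the gas phase, raises the barrier, counted from the reactant at its lowest located minimum, by 3.6 kcal/mol. Going from B3LYP-D3(BJ)/def2-SVP to ωB97X-D/def2-SVP//B3LYP-D3(BJ)/def2-SVP, in electronic energy in the gas phase, raises the barrier, counted from the reactant at its lowest located minimum, by 2.4 kcal/mol. Going from B3LYP-D3(BJ)/def2-SVP to ωB97X-D/def2-TZVP//B3LYP-D3(BJ)/def2-SVP, in electronic energy in the gas phase, raises the barrier, counted from the reactant at its lowest located minimum, by 3.9 kcal/mol.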